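What did the forecaster have to go on? Only the drawn structures, the list of bonds that change, and the questions put to it. No energy, no length and no geometry of the saddle point lay before it.

What do the structures show? The reactant is `CC(C)=[N+:2]([O-:7])[C@@H:4](C)O`. N2 carries a formal positive charge and O7 a formal negative one. N2 is bonded to O7 and to C4, and C4 bears a hydroxyl group and a methyl group. The product is `CC(C)=[N:2][O:7][CH:4](C)O`, drawn with neither formal charge. Between the two pictures C4-N2 breaks and C4-O7 forms, while nitrogen and oxygen are bonded on both sides. The three reacting atoms N2, O7 and C4 therefore make up a ring of three at the saddle point.

How high did the forecaster think the barrier would be? The forecaster pictured C4 as a bridging carbon with cation-like character between nitrogen and oxygen. It reasoned that the lone pair of the hydroxyl oxygen would steady this carbon, and that the methyl group would help in a smaller way. The forecaster argued that a shift of this kind within a ring of three atoms should nonetheless be costly, since it expected poor overlap in the bridge. Its barrier was guessed on these two opposing considerations.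

What did it think of the geometry? The forecaster reasoned that the bridge would be close to symmetric, so that the two partial bonds to C4 should be nearly equal in length. The forecaster concluded that the transition state would be central, with both bonds expected to be stretched to like degrees.

Whose numbers come next?

Bond orders (Wiberg, IAO basis) and IAO charges are ours, at B3LYP-D3(BJ)/def2-SVP on the geometries of the RGD1 data set. The saddle point and the energies are that set's own: electronic energies at B3LYP-D3/TZVP in the gas phase, each side as the set optimised it. The set assigned the saddle point to this reaction with a trained classifier, and it reports no path followed from it at a DFT level.

What does the saddle point look like? The calculation gives 2.23 Å for C4-O7 and 2.14 Å for C4-N2 at the transition state. In terms of bonding it gives C4-O7 with a bond order of 0.20 and C4-N2 with a bond order of 0.25. On how far each has come: C4-O7 has made 17% of its change in bond order, and C4-N2 has made 72% of its change in bond order. On average the two forming and breaking bonds stand at 45% of their change in bond order.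

Where does the charge sit in the ring? The calculation finds C4 with a charge of 0.32 e, O7 with a charge of -0.58 e and N2 with a charge of -0.09 e.

What are the energies? The calculation gives a barrier of 57.5 kcal/mol above the reactant. For the step as a whole it gives a reaction energy of -8.8 kcal/mol. The back reaction meets a reverse barrier above the product that comes to 66.4 kcal/mol.

What became of each item of the forecast? On the position of the transition state: the blind forecast that the transition state would be central holds: this is a central transition state. On the forming bond: the blind forecast of 1.98 Å for C4-O7 at the transition state is 0.25 Å shorter than the calculated value. On the breaking bond: the forecast of 1.92 Å for C4-N2 is 0.22 Å shorter than the calculated value. On the barrier: the blind forecast of 38.0 kcal/mol for the barrier lies 19.5 kcal/mol under the calculated value.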